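Every atom keeps its partners on both sides of this step, and the bonding reads the same at the start and at the end; only the shape about one bond moves. Case A is `c1cc(c(C2=C(c3c[nH]c4ccccc43)C(=O)NC2=O)cc1N1CC[C@@H:6](C1)[N:2]([CH3:1])[C:4](=[O:3])[CH:5]=C)C(F)(F)F`, and case B is `Cc1n(CC(N2CCN(CC2)c2cc(OC)c([c:9](c2)[C:12]([N:11]([CH3:10])[CH3:8])=[O:7])Cl)=O)nc(c1Cl)C(F)(F)F`.

The step, each time, is a rotation around the carbon-nitrogen bond in a tertiary amide. At the moving part the two drawings share a skeleton: a carbonyl carbon carrying its oxygen, bonded to a nitrogen with three carbon neighbours and no hydrogen. In case A the carbonyl carbon, C4, holds O3 and a vinyl group through C5, and N2 bears the methyl C1 together with C6, a carbon of a pyrrolidine ring. In case B the carbonyl carbon, C12, holds O7 and sits on C9 of a benzene ring, with a chlorine-bearing ring carbon beside it, and N11 bears two methyl groups, C8 and C10. The differences lie at both ends of the axis: vinyl against a benzene ring on the carbon, a methyl with a ring carbon against a pair of methyls on the nitrogen. Both energies and geometries come from OrbMol v2 (a neural network potential).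

Take case A first, and follow the nitrogen as it swings. In the form it leaves C6 of case A stands on the side of O3, and in the form it reaches C1 does. C4-N2 of case A is 1.36 Å in the form it leaves, 1.44 Å at the transition state and 1.39 Å in the form it reaches. A turn about C5-C4 of case A comes with the motion. Now the cost of that swing. Energies are gas-phase electronic energy, measured from the starting minimum. Swinging the nitrogen round takes a climb of 13.3 kcal/mol to the saddle point for case A. Each barrier comes from one starting conformer only. The end of case A lies 5.3 kcal/mol above the start.

Case B runs through the same stages in the same order. C10 and C8 of case B trade places: C10 is on the side of O7 in the form it leaves, C8 in the form it reaches. At the transition state C12-N11 of case B comes to 1.43 Å; it is 1.35 Å in the form it leaves and 1.35 Å in the form it reaches. C9-C12 of case B turns as well on the way. The same swing here costs an 18.9 kcal/mol barrier for case B. Counted from the start, the final form of case B is 2.4 kcal/mol higher. C10 and C8 of case B are alike in the drawing, so any gap between the ends comes from the shape of the rest.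

Set the two climbs side by side. From case A to case B the barrier goes up by 5.6 kcal/mol. Far from the axis, case A carries an indole and a maleimide, case B a piperazine and a chlorinated pyrazole. These are different molecules, so a gap in barrier need not come from the axis alone. Both sets of numbers share one footing. The potential mimics ωB97M-V/def2-TZVPD. Treat the picture here as a pair of single paths, each running from its start through its transition state to its end. Each molecule has a single computed saddle point here, and others may exist.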